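Trace the step `C/[N:6]=[C:9](\c1ccoc1)[O:8][c:4]1ccccc1>>C[N:6]([C:9](c1ccoc1)=[O:8])[c:4]1ccccc1` from the reactant end of its path to the product end, and state the barrier and the place of the transition state.

In the reactant, `C/[N:6]=[C:9](\c1ccoc1)[O:8][c:4]1ccccc1`, C9 is the centre of the drawing. It carries a furan ring, it is bonded to O8 by a single bond, and it is bonded to N6 by a double bond. N6 carries a methyl group. O8 carries a phenyl ring through C4, the ring carbon that reacts. The furan ring is attached through a carbon that does not touch its ring oxygen, and it is the same on both sides of the arrow. In the product, `C[N:6]([C:9](c1ccoc1)=[O:8])[c:4]1ccccc1`, N6 carries three groups: the methyl group, the phenyl ring through C4, and C9. O8 is now a carbonyl oxygen on C9, with no other neighbour.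

As drawn, from left to right, this step is a Chapman rearrangement.

Read from the two drawings, one bond forms and one breaks: C4-N6 forms and C4-O8 breaks. The phenyl ring thus passes from O8 to N6, with C4 as the carbon that changes partners. In the same step, O8-C9 rises to a double bond and C9-N6 drops to a single bond. The methyl group stays on N6 throughout.

What follows is electronic energy at B3LYP-D3(BJ)/def2-SVP in the gas phase wherever nothing else is named, with each barrier counted from the minimum at the reactant end of the path. The bond orders are of Wiberg's kind, in the IAO basis.

The bonds to watch on the path are C4-N6 and C4-O8, the two that meet at C4. 4% into the stretch of the path in which the bonds change, the electronic energy at B3LYP-D3(BJ)/def2-SVP in the gas phase stands at 19.5 kcal/mol above the minimum at the reactant end of the path; C4-N6 is 2.22 Å long (bond order 0.07), C4-O8 is 1.43 Å long (0.92).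

How high is the barrier for passing C4 from O8 to N6? The climb comes out as a 39.7 kcal/mol barrier in electronic energy above the minimum at the reactant end of the path at B3LYP-D3(BJ)/def2-SVP in the gas phase. Right beside it stands a 40.3 kcal/mol barrier in electronic energy above the minimum at the reactant end of the path at ωB97M-V/def2-TZVP//B3LYP-D3(BJ)/def2-SVP in the gas phase.

Where does the transition state lie? The transition state lies at 47% of the stretch of the path in which the bonds change. Judged by how far the bond changes have come, the transition state is central. Along the path the bonds change in one stage.

The atom to look at next is C4, with its two partners N6 and O8. 51% into the stretch of the path in which the bonds change, the electronic energy at B3LYP-D3(BJ)/def2-SVP in the gas phase stands at 39.3 kcal/mol above the minimum at the reactant end of the path; C4-N6 is 1.79 Å long (bond order 0.57), C4-O8 is 1.74 Å long (0.51).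

Note that the point at 51% of that stretch is not the path's end: its energy stands 56.2 kcal/mol above the minimum at the product end of the path. The calculation finds a reaction energy in electronic energy between the minima at the two ends of the path at B3LYP-D3(BJ)/def2-SVP in the gas phase that comes to -16.9 kcal/mol.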